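A: `C[n:1]1[n:15][cH:9]o[c:2]1=O>>C/[N:1]=[N:15]/[CH:9]1O[C:2]1=O` and `[CH3:4][c:8]1[n:13][cH:5][o:7][cH:12]1>>[CH2:12]1[C:8](=[N:13][CH:5]=[O:7])[CH2:4]1`: the first reaction and the second reaction, each starting from one five-membered ring with nitrogen and oxygen in it, each ending in a three-membered ring.

B: Begin with the ring of `C[n:1]1[n:15][cH:9]o[c:2]1=O`. Name the atoms around it, from N1 onward.

A: N1 bears a methyl group and is bonded to N15. N15 is doubly bonded to C9, which carries one hydrogen. From C9 the ring goes through an unlabelled oxygen to C2, the carbonyl carbon, and C2 is joined back to N1. The ring atoms are two nitrogens, two carbons and one oxygen, and a carbonyl oxygen stands outside the ring on C2.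

B: C2 is held by N1, by the ring oxygen and by its carbonyl oxygen. Say which of these bonds goes.

A: N1-C2 breaks, and C2-C9 forms. C2 and C9 both keep the ring oxygen, and with it they make a three-membered ring. N1-N15 rises to a double bond, and C9-N15 drops to a single bond. The product `C/[N:1]=[N:15]/[CH:9]1O[C:2]1=O` is a lactone ring of three atoms, with a nitrogen-nitrogen double bond attached at C9 and the methyl group at its other end, on N1.

B: The reacting atoms N1, N15, C9 and C2 form a ring of four at the saddle point. There is no hydrogen among them.

A: Right. The three hydrogens of the methyl group and the one on C9 stay where they are, four bonds to hydrogen on both sides of the arrow.

A: Each barrier is counted from the minimum at the reactant end of the path; all stand at ωB97M-V/def2-TZVP on geometries from B3LYP-D3(BJ)/def2-SVP in the gas phase. Temperature 298.15 K; zero-point and thermal terms from a frequency calculation at B3LYP-D3(BJ)/def2-SVP. The first reaction's barrier in kcal/mol: electronic energy 96.6; with zero-point energy 92.9; enthalpy 93.3; free energy (harmonic, 1 atm) 92.4; free energy (low modes after Grimme, 1 M) 92.4.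

B: Now the methyl group of `[CH3:4][c:8]1[n:13][cH:5][o:7][cH:12]1`. Place C4 and H4 on the ring.

A: The ring is again five-membered: C8, N13, C5, O7 and C12. C8 bears the methyl carbon C4, and H4 is one of the three hydrogens on C4. C8 is doubly bonded to C12 and singly to N13, and N13 is doubly bonded to C5. O7 links C5 and C12. C5 and C12 carry one hydrogen each.

B: C12 is the ring carbon between O7 and C8. List what happens at C12.

A: C12-O7 breaks, which opens the five-membered ring. C4-H4 breaks and C12-H4 forms: the hydrogen goes from the methyl carbon to the ring carbon. C4-C12 forms, and C4, C8 and C12 make a three-membered ring. Along the rest of the old ring, C8-C12 drops to a single bond, C8-N13 rises to a double bond, C5-N13 drops to a single bond, and O7-C5 rises to a double bond. The product `[CH2:12]1[C:8](=[N:13][CH:5]=[O:7])[CH2:4]1` is a cyclopropane ring with two methylene members, C4 and C12. Its remaining member, C8, is doubly bonded to N13, and N13 bears a formyl group made of C5 and O7.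

A: From electronic energy to free energy, the second reaction's barrier in kcal/mol reads 93.3 (electronic energy), 88.3 (zero-point energy added), 88.7 (enthalpy), 87.9 (free energy, harmonic, 1 atm), 87.9 (free energy, low modes after Grimme, 1 M).

B: Set the two drawings against each other, methyl group by methyl group and ring by ring.

A: They are alike in several things. Each reactant is a five-membered ring with one methyl group. Each ring opens at a bond from carbon to a heteroatom. Each product holds a three-membered ring next to a double bond at nitrogen. They also differ. In the first reaction the methyl group stands on nitrogen and stays whole, one bond forms and one breaks, and the small ring holds an oxygen and a carbonyl carbon. In the second reaction the methyl group stands on carbon, hands over a hydrogen and enters the small ring, two bonds form and two break, and the small ring is all carbon. Going by the atoms at the ends of the changing bonds, one or more of the bonds that form or break in the second reaction end at a hydrogen atom, in the first reaction none does; both start from one molecule and end as one.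

A: Moving the standard state from 1 atm to 1 M leaves both free-energy barriers as they are: in each reaction one species goes in and one saddle point comes out. What is left of the last step once the standard state is set aside, 0.0 in the first reaction and 0.0 kcal/mol in the second, is the low modes' treatment after Grimme.

B: Return to the two methyl groups.

A: With the methyl group whole in one drawing and handing over a hydrogen in the other, adding zero-point energy moves the second reaction's barrier by -5.0 and the first reaction's by -3.7 kcal/mol: the second reaction's step is the lower by 1.3 kcal/mol.

B: Count the bonds to hydrogen off the drawings. The first reactant has three on its methyl group and one on C9. The second reactant has three on C4, one on C5 and one on C12.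

A: By the calculation's count, the first reaction has four modes above 2,500 cm-1 in the reactant and four at the saddle point; the second has five and four; in both the first count equals the number of bonds to hydrogen atoms. C4-H4 breaks in the second reaction, and of the two zero-point steps the modes above 2,500 cm-1 give -0.1 in the first reaction and -4.8 kcal/mol in the second, 4.7 kcal/mol apart, the lower in the second reaction; all other modes together give -3.6 in the first and -0.2 kcal/mol in the second. For these two drawings, the zero-point step is the lower where a hydrogen is among the atoms whose bonds form or break, as in 79 of 100 pairs of this kind. The modes above 2,500 cm-1 are the stretches of the bonds to hydrogen; in the second reaction the hydrogen whose bond breaks has no such stretch at the saddle point, and that stretch's zero-point energy comes off the barrier.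

B: Now the ring of four reacting atoms, N1, N15, C9 and C2, among its own kind.

A: Among the 2,894 reactions from one molecule with no hydrogen among the atoms whose bonds form or break, whose changing bonds close a ring of four, the zero-point step has a median of -1.9 and its first and last tenth at -3.3 and -0.8 kcal/mol: the first reaction's, -3.7 kcal/mol, lies below the first. Turning to the hydrogen that goes from the methyl carbon to the ring carbon, -5.0 kcal/mol is the second reaction's zero-point step; the 830 reactions from one molecule, where a hydrogen goes from carbon to carbon, have a median of -3.7, with the first tenth at -5.2 and the last at -2.7 kcal/mol: it lies between the two tenths.

B: Close with the lactone ring against the cyclopropane ring.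

A: Taking the opening to the lactone and the opening to the cyclopropane as computed, in electronic energy the first reaction's barrier is the higher by 3.3 kcal/mol, in free energy (low modes after Grimme, 1 M) by 4.5 kcal/mol: the gap has grown by 1.2 kcal/mol.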